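The two alkynes differ in one group. In `C[C:2]#[C:9]c1ccoc1` the alkyne carbon C9 bears a 3-furyl ring and C2 bears a methyl group. In `C[C:2]#[C:9]C(F)F` the same C9 bears a difluoromethyl group and C2 again bears the methyl group. Each alkyne adds to `c1ccc([N-:1][N+:4]#[CH:6])cc1`, where N1 carries a phenyl ring and C6 carries one hydrogen; for the 3-furyl member the reaction as drawn is `c1ccc([N-:1][N+:4]#[CH:6])cc1.C[C:2]#[C:9]c1ccoc1>>C[c:2]1[cH:6][n:4][n:1](-c2ccccc2)[c:9]1-c1ccoc1`. C6-C2 and N1-C9 are the two bonds that form, and a ring of five atoms closes. The varied group stands directly on C9, an atom that gains a bond.

The forecaster reasoned that the difluoromethyl group would pull density out of the triple bond. It expected the alkyne's accepting orbital to lie lower and C9 to become more electrophilic for attack by N1. The forecaster judged that the 3-furyl ring would release electrons toward the alkyne and would give up part of its conjugation on bending. The forecaster concluded that the difluoromethyl alkyne would have the lower barrier, and it guessed a figure for the gap.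

Unless something else is named, barriers are counted from the complex of the two partners and given in electronic energy, in the gas phase, at ωB97M-V/def2-TZVP//B3LYP-D3(BJ)/def2-SVP. On the computed barriers, the blind forecast that the difluoromethyl member would have the lower barrier holds: the barrier in electronic energy above the complex of the two partners at ωB97M-V/def2-TZVP//B3LYP-D3(BJ)/def2-SVP in the gas phase for the difluoromethyl member, 13.5 kcal/mol, is lower than that for the 3-furyl member, 15.1 kcal/mol. As to the size of the gap, the blind forecast of 1.5 kcal/mol for the gap by which the difluoromethyl member would lie below the other, both barriers taken in electronic energy above the complex of the two partners at ωB97M-V/def2-TZVP//B3LYP-D3(BJ)/def2-SVP in the gas phase, came out 0.1 kcal/mol too small, which counts as a hit. From the difluoromethyl member to the 3-furyl member, the barrier in electronic energy above the complex of the two partners at ωB97M-V/def2-TZVP//B3LYP-D3(BJ)/def2-SVP in the gas phase of the 3-furyl member lies 1.6 kcal/mol above that of the difluoromethyl member.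

The transition states come next, one forming bond at a time. N1-C9 is the forming bond that ends on C9, the carbon carrying the varied group. N1-C9 at the transition state of the 3-furyl member, 2.70 Å, is longer than that bond at the transition state of the difluoromethyl member, 2.49 Å. The other forming bond, C6-C2, ends on C2, the carbon carrying the methyl group. C6-C2 at the transition state of the difluoromethyl member, 2.29 Å, is longer than that bond at the transition state of the 3-furyl member, 2.25 Å. Distances aside, the two bonds can also be followed by their bond orders. Bond orders are Wiberg bond orders in the IAO basis, at B3LYP-D3(BJ)/def2-SVP. On that scale, the mean share of their change in bond order that the two forming bonds have made at the transition state of the difluoromethyl member, 15%, and that at the transition state of the 3-furyl member, 14%, are about the same. As for how evenly the two bonds change, the synchronicity at the transition state of the 3-furyl member, 0.66, is smaller than that at the transition state of the difluoromethyl member, 0.83. The transition state is early in both members. For the whole step, the reaction energy in electronic energy between the minima at the two ends of the path at ωB97M-V/def2-TZVP//B3LYP-D3(BJ)/def2-SVP in the gas phase for the 3-furyl member, -99.7 kcal/mol, is higher than that for the difluoromethyl member, -103.1 kcal/mol.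

Which distance at the transition state goes along with the barrier in this pair?

In this pair the lower barrier in electronic energy above the complex of the two partners at ωB97M-V/def2-TZVP//B3LYP-D3(BJ)/def2-SVP in the gas phase goes with the shorter N1-C9 distance at the transition state.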